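`CC(=O)OC[n:6]1[n:5][c:4](-c2ccccc2)[o:7][c:1]1=O`

Start with the bonds that have to be broken, C4-O7 and N6-C1, and those that have to be made, which you read off the labels of the reaction as drawn: `CC(=O)OC[n:6]1[n:5][c:4](-c2ccccc2)[o:7][c:1]1=O>>CC(=O)OC[N-:6][N+:5]#[C:4]c1ccccc1.O=[C:1]=[O:7]`. The step drawn here, read from left to right, is a loss of carbon dioxide from a 1,3,4-oxadiazol-2(3H)-one to a nitrile imine. What do you have on the left? One molecule, built around a five-membered ring. Walk round it: N6 is bonded to N5, N5 carries a double bond to C4, C4 is bonded to O7, O7 to C1, and C1 to N6. What sits on these ring atoms? C4 bears a phenyl group. C1 bears a carbonyl oxygen outside the ring. N6 bears a methylene group, and that methylene is bonded to the oxygen of an acetate ester. N5 and O7 carry nothing beyond their two ring neighbours. The acetate ester and the phenyl ring have no labels, and no bond in them changes as drawn.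

Now the changes. Which bonds are lost? C4-O7 breaks and N6-C1 breaks, and these two cuts open the ring and split the molecule into two fragments. Does a bond form between atoms that are unbonded on the left? No. What is made here is bond order, on bonds that are already there: C4-N5 rises to a triple bond, and C1-O7 rises to a double bond.

What is new on the right? One fragment is carbon dioxide, with C1 double-bonded to O7 and to the old carbonyl oxygen. The other is `CC(=O)OC[N-:6][N+:5]#[C:4]c1ccccc1`, where N5 carries a formal positive charge and N6, still holding its methylene group, a formal negative charge. Counted from the reactant at its lowest located minimum; in this class one molecule passes through the saddle point; all at B3LYP-D3(BJ)/def2-SVP in the gas phase, the geometries and harmonic frequencies too. Added here is the change in zero-point energy, the energy that a molecule's vibrations keep even at absolute zero. In electronic energy 51.3 kcal/mol, with zero-point energy 48.4 kcal/mol: this reaction's correction comes to -2.9 kcal/mol. 83 reactions counted for the class: a median correction of -3.3 kcal/mol, four in five between -3.6 kcal/mol and -3.0 kcal/mol. A margin of 0.3 kcal/mol around the electronic barrier less 3.3 kcal/mol took in at least four in five of these reactions: keep it for a further reaction. Here: 51.3 kcal/mol less 3.3 kcal/mol leaves 48.0 kcal/mol, against 48.4 kcal/mol computed: 0.4 kcal/mol apart, outside the margin.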